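The two reactants, `[NH2+:7]=[C-:1][CH:9](O)[C:3](=O)O` and `N[C:3](=O)[CH:9](O)[C-:1]=[NH2+:7]`, differ in one group: C3 carries a hydroxy group in the one and an amino group in the other. C3 is a carbonyl carbon in both.

Where does that group sit relative to the reacting atoms? It sits directly on one of them. In `O=[C:3](O)[CH:9](O)[C-:1]=[NH2+:7]>>O=[C:3](O)/[C:1]([NH2:7])=[CH:9]\O` the bond C3-C9 breaks and the bond C3-C1 forms, and the whole carbonyl group moves from C9 to the neighbouring carbon C1. C3, C9 and C1 form a ring of three atoms at the transition state. The reaction of the amino member, `N[C:3](=O)[CH:9](O)[C-:1]=[NH2+:7]>>N[C:3](=O)/[C:1]([NH2:7])=[CH:9]\O`, is drawn in just the same way.

How high is the climb in each member, and what does the exchange do to it? On the energies one convention is needed: unless something else is named, an energy here is an electronic energy at ωB97M-V/def2-TZVP on geometries from B3LYP-D3(BJ)/def2-SVP in the gas phase, and a barrier is counted from the minimum at the reactant end of the path. The calculation finds that going from the amino member to the hydroxy member raises the barrier in electronic energy above the minimum at the reactant end of the path at ωB97M-V/def2-TZVP//B3LYP-D3(BJ)/def2-SVP in the gas phase by 3.7 kcal/mol, from 25.5 kcal/mol to 29.2 kcal/mol.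

Where does the step end? According to the calculation, the reaction energy in electronic energy between the minima at the two ends of the path at ωB97M-V/def2-TZVP//B3LYP-D3(BJ)/def2-SVP in the gas phase for the amino member, -44.3 kcal/mol, is lower than that for the hydroxy member, -38.2 kcal/mol.

Now to the two transition states. For what comes next, by bond order is meant the Wiberg bond order in the IAO basis, by charge the IAO charge, at B3LYP-D3(BJ)/def2-SVP. As for their place on the path, the transition state is central in both members.

The varied group stands on C3, and C3 gives up its bond to C9. How far has that bond come? The calculation gives that the share of its change in bond order that C3-C9 has made at the transition state of the amino member, 52%, is larger than that at the transition state of the hydroxy member, 45%.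

And the new bond from C3 to C1? Here the calculation gives that the share of its change in bond order that C3-C1 has made at the transition state of the amino member, 36%, is smaller than that at the transition state of the hydroxy member, 44%. Within the hydroxy member, C3-C9 and C3-C1 are about equally far along at the transition state of the hydroxy member.

What charge sits on the migrating carbon itself? By the calculation, the charge on C3 at the transition state of the amino member, 0.41 e, is more negative than that at the transition state of the hydroxy member, 0.48 e.

What of the carbon that is left? There, the calculation finds, the charge on C9 at the transition state of the amino member, 0.10 e, and that at the transition state of the hydroxy member, 0.10 e, are about the same.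

That leaves C1, the carbon drawn with the formal negative charge in both reactants. By the calculation, the charge on C1 at the transition state of the amino member, -0.19 e, is more negative than that at the transition state of the hydroxy member, -0.14 e.

Does the charge on C1 go along with the barrier in this pair?

In this pair the lower barrier in electronic energy above the minimum at the reactant end of the path at ωB97M-V/def2-TZVP//B3LYP-D3(BJ)/def2-SVP in the gas phase goes with the more negative charge on C1 at the transition state.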